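We begin at the reactant end of the path, with the two partners side by side on the board: `CC(C)/[CH:6]=[S+:5]/[O-:3].C[C:4](C1CC1)=[CH2:7]>>CC(C)[C@@H:6]1[S:5][O:3][CH2:7][C@@:4]1(C)C1CC1`. As drawn, from left to right, this step is a 1,3-dipolar cycloaddition of a sulfine (a thiocarbonyl oxide) to an alkene. Let us read the left side slowly. In the sulfine, C6 carries one hydrogen and an isopropyl group, and it is double-bonded to S5. S5 holds a formal positive charge and is joined to O3, which holds a formal negative charge. So the three atoms C6, S5 and O3 form a chain, with S5 in the middle. In the alkene, C7 is a methylene end, double-bonded to C4, and C4 carries a methyl group and a cyclopropyl ring.

Now the right side. The drawn product has a ring of five atoms, running C6, S5, O3, C7, C4 and back to C6. Both formal charges are gone. The isopropyl group stays on C6, the methyl group and the cyclopropyl ring stay on C4, and both of these carbons are now stereocentres.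

Two bonds form: C6-C4 and O3-C7. Each joins one end of the chain to one carbon of the alkene. C6-S5 drops to a single bond, and C4-C7 drops to a single bond. One convention goes on the board now: the bond orders are of Wiberg's kind, in the IAO basis and the charges are IAO charges.

The drawing leaves us with questions for the calculation. Where along the stretch of the path in which the bonds change does the transition state lie? How high does it stand? Of the two new bonds, does one run ahead of the other, or do they change in step? And does the bond change come in one stage or in two? The energies get a convention of their own: unless something else is named, an energy here is an electronic energy at B3LYP-D3(BJ)/def2-SVP in the gas phase, and a barrier is counted from the complex of the two partners.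

We go to the top of the climb. The reacting atoms form a ring of five atoms there, and the shape of the transition state is endo. Our eyes go to the two distances C6-C4 and O3-C7. At this saddle point, 48% into the stretch of the path in which the bonds change, the electronic energy at B3LYP-D3(BJ)/def2-SVP in the gas phase stands at 17.4 kcal/mol above the complex of the two partners; C6-C4 is 2.26 Å long (bond order 0.37), O3-C7 is 2.07 Å long (0.38). The transition state comes at 48% of the stretch of the path in which the bonds change. Judged by how far the bond changes have come, the transition state is early.

The calculation assigns this transition state a barrier in electronic energy above the complex of the two partners at B3LYP-D3(BJ)/def2-SVP in the gas phase that comes to 17.4 kcal/mol. Right beside it we write a barrier in electronic energy above the complex of the two partners at ωB97M-V/def2-TZVP//B3LYP-D3(BJ)/def2-SVP in the gas phase that comes to 26.6 kcal/mol.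

Back to the two new bonds. As for their progress, at the transition state, O3-C7 and C6-C4 are about equally far along. Where does each of them reach the middle of its change? C6-C4 reaches half of its change at 56% of the stretch of the path in which the bonds change, and O3-C7 reaches half of its change at 56% of that stretch. Along the path the bonds change in one stage.

Beyond the saddle point we stay with the same atoms and read the same two distances again: 99% into the stretch of the path in which the bonds change, the electronic energy at B3LYP-D3(BJ)/def2-SVP in the gas phase stands at 19.9 kcal/mol below the complex of the two partners; C6-C4 is 1.73 Å long (bond order 0.90), O3-C7 is 1.51 Å long (0.93). The point at 99% of that stretch is not the path's end: its energy stands 11.4 kcal/mol above the minimum at the product end of the path. The calculation gives a -31.3 kcal/mol reaction energy in electronic energy between the minima at the two ends of the path at B3LYP-D3(BJ)/def2-SVP in the gas phase. A basis as small as def2-SVP describes oxidised sulfur poorly. B3LYP-D3(BJ)/def2-SVP puts this step's reaction energy too low: on the same geometries ωB97M-V/def2-TZVP gives -26.0 kcal/mol.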